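The ether `O=[N+]([O-])c1cccc(/[CH:6]=[CH:7]/[O:4][CH2:5][CH:2]=[CH2:8])c1` has a meta-nitrophenyl ring on C6, and C6 is doubly bonded to C7. C7 carries O4, O4 is joined to the methylene carbon C5, C5 is bonded to C2, and C2 is doubly bonded to the terminal methylene carbon C8. The aryl ring and O4 are drawn trans across the double bond between C6 and C7. The aryl ring is the one substituent on the reacting atoms: the allyl chain from C5 to C8 carries none, and the nitro group stands on the ring, meta to the carbon bonded to C6. The change as drawn is `O=[N+]([O-])c1cccc(/[CH:6]=[CH:7]/[O:4][CH2:5][CH:2]=[CH2:8])c1>>O=[N+]([O-])c1cccc([C@H:6]([CH2:8][CH:2]=[CH2:5])[CH:7]=[O:4])c1`. C6-C8 forms and O4-C5 breaks. C7-O4 rises to a double bond and C5-C2 rises to a double bond, while C6-C7 drops to a single bond and C2-C8 drops to a single bond. The product `[CH2:5]=[CH:2][CH2:8][C@H:6]([CH:7]=[O:4])c1cccc([N+](=O)[O-])c1` is an aldehyde with the aryl ring and an allyl chain on C6. Both paths share this drawn change and differ by name: at the saddle point the reacting atoms form a ring of six atoms, chair on one path and boat on the other, lying roughly as in the chair or the boat form of cyclohexane.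

The forecaster reasoned that the aryl group on C6 would sit pseudo-equatorial in either shape and would force no choice. The forecaster reasoned that the unsubstituted allyl chain would leave the decision to the two ring shapes themselves. A chair should stagger the two allylic fragments and should avoid eclipsing between C2 and C7. A boat would bring C2 and C7 face to face in an eclipsed arrangement, and it would add a repulsive contact. The forecaster thought that the aryl group would act on both shapes roughly equally. The forecaster expected that the chair path would have the lower barrier, and the forecaster judged that the two barriers would lie clearly apart.

Unless something else is named, barriers are counted from the reactant at its lowest located minimum and given in electronic energy, in the gas phase, at ωB97M-V/def2-TZVP//B3LYP-D3(BJ)/def2-SVP. On the ranking of the two paths: the blind forecast that the chair path would have the lower barrier holds: the barrier in electronic energy above the reactant at its lowest located minimum at ωB97M-V/def2-TZVP//B3LYP-D3(BJ)/def2-SVP in the gas phase on the boat path, 36.0 kcal/mol, is higher than that on the chair path, 31.7 kcal/mol. The blind forecast of 5.0 kcal/mol for the gap by which the chair path would lie below the other, both barriers taken in electronic energy above the reactant at its lowest located minimum at ωB97M-V/def2-TZVP//B3LYP-D3(BJ)/def2-SVP in the gas phase, came out 0.7 kcal/mol too large, which counts as a hit.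

With both barriers in hand, the next question is where the two saddle points differ in geometry. The chair structure shows lengths of 2.38 Å for C6-C8 and 1.97 Å for O4-C5 at the chair transition state, and the boat structure shows lengths of 2.45 Å for C6-C8 and 2.02 Å for O4-C5 at the boat transition state. How far each bond has moved along its own change needs a measure: the bond orders are of Wiberg's kind, in the IAO basis, at B3LYP-D3(BJ)/def2-SVP. On the chair path, C6-C8 stands at 28% of its change in bond order at the chair transition state, and O4-C5 stands at 58% of its change in bond order. On the boat path, C6-C8 stands at 26% of its change in bond order at the boat transition state, and O4-C5 stands at 63% of its change in bond order.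

Between the two paths, the chair path is favoured over the boat path, of the paths computed, and the barrier in electronic energy above the reactant at its lowest located minimum at ωB97M-V/def2-TZVP//B3LYP-D3(BJ)/def2-SVP in the gas phase of the boat path lies 4.3 kcal/mol above that of the chair path.

What separates the two saddle points can then be asked bond by bond. For the new carbon-carbon bond, the share of its change in bond order that C6-C8 has made at the chair transition state, 28%, and that at the boat transition state, 26%, are about the same. For the carbon-oxygen bond, O4-C5 at the boat transition state, 2.02 Å, is longer than that bond at the chair transition state, 1.97 Å. Within each saddle point the two changing bonds can be set against each other: at the chair transition state, C6-C8 is less advanced than O4-C5, and at the boat transition state, C6-C8 is less advanced than O4-C5. Along the path as a whole, the transition state is central in both paths. A second pair of barriers comes from the energies of the geometry calculation: the barrier in electronic energy above the reactant at its lowest located minimum at B3LYP-D3(BJ)/def2-SVP in the gas phase on the chair path, 26.5 kcal/mol, is lower than that on the boat path, 29.9 kcal/mol. As for the overall change from ether to aldehyde, the reaction energy in electronic energy between the reactant and the product, each at its lowest located minimum at ωB97M-V/def2-TZVP//B3LYP-D3(BJ)/def2-SVP in the gas phase on the chair path, -15.5 kcal/mol, and that on the boat path, -15.7 kcal/mol, are about the same. Does the C6-C8 distance at the transition state go along with the barrier here?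

In this pair the lower barrier in electronic energy above the reactant at its lowest located minimum at ωB97M-V/def2-TZVP//B3LYP-D3(BJ)/def2-SVP in the gas phase goes with the shorter C6-C8 distance at the transition state.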